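`CC/[N:6]=[CH:4]/[N:9](C)[C:2](C)=O>>CC[N:6](/[CH:4]=[N:9]/C)[C:2](C)=O`

`CC/[N:6]=[C:4](\C1OCCO1)[N:9](C)[C:2](C)=O>>CC[N:6](/[C:4](C1OCCO1)=[N:9]/C)[C:2](C)=O`

The two reactions drawn here belong to one class: read from left to right, each is a 1,3-shift of an acyl group between the two nitrogens of an amidine.

A single change separates the two structures: C4 bears a hydrogen atom in the hydrogen member and a 1,3-dioxolan-2-yl ring in the 1,3-dioxolan-2-yl member. This ring has five atoms, two oxygen and three carbon, and its link to the rest of the molecule runs through the carbon between the two oxygen atoms. Everything else is common to both reactants. Each is an amidine whose central carbon, C4, is double-bonded to N6 and single-bonded to N9. N6 carries an ethyl group; N9 carries a methyl group and the acetyl group, whose carbonyl carbon is C2. In both reactions the C2-N6 bond forms and the C2-N9 bond breaks in the same step. N9-C4 rises to a double bond, and C4-N6 drops to a single bond. C4 keeps its three neighbours, and the changed group stands on this atom, directly next to N6 and N9, the two nitrogens that exchange the acetyl group. Each product is an amidine with the acetyl group and the ethyl group on N6, and with N9 double-bonded to C4 and carrying the methyl group alone.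

Two barriers that lie 1.0 kcal/mol or less apart count as too close to call; all barriers here come from one level, B3LYP-D3(BJ)/def2-SVP, in the gas phase; one set of geometries, from B3LYP-D3(BJ)/def2-SVP, serves both kinds of energy, and the harmonic frequencies come from there too; the zero of both barriers is the reactant at its lowest located minimum; for the free energies every molecule counts as an ideal gas at 1 atm and 298.15 K. The hydrogen member's barrier stands at 40.8 kcal/mol and the 1,3-dioxolan-2-yl member's at 29.5 kcal/mol in electronic energy, a gap of 11.3 kcal/mol with the 1,3-dioxolan-2-yl member as the lower. The hydrogen member comes to a barrier of 39.2 kcal/mol in free energy, the 1,3-dioxolan-2-yl member to one of 28.0 kcal/mol; the gap is 11.2 kcal/mol, and the lower barrier is the 1,3-dioxolan-2-yl member's. The change from electronic energy to free energy moves the hydrogen member's barrier by -1.6 kcal/mol and the 1,3-dioxolan-2-yl member's by -1.5 kcal/mol; the 1,3-dioxolan-2-yl member's barrier less the hydrogen member's makes a gap of -11.3 kcal/mol before the change and of -11.2 kcal/mol after, a move of 0.1 kcal/mol. Among 71 counted pairs that 64 reactions of the class form, 1.5 kcal/mol is the median size of a barrier's move and 0.6 kcal/mol that of a gap's; eight of ten gaps move by 0.9 kcal/mol or less; counted over the 50 pairs whose gap is called in electronic energy: the same order in free energy in 47, the other order in none, too close to call in 3; this pair is one of those counted. Where a further pair of the class comes in, take the gap in electronic energy as the estimate of the gap in free energy, usually to within 0.9 kcal/mol; a single barrier is another matter: its median move, 1.5 kcal/mol, is at least twice the gap's, 0.6 kcal/mol; these numbers leave aside how near the harmonic treatment comes to the truth. For this pair the gap's move is 0.1 kcal/mol: within the 0.9 kcal/mol that covers eight cases of ten; the 1,3-dioxolan-2-yl member has the lower barrier in electronic energy and in free energy alike: the order holds.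

How often such an estimate holds was counted on some computed cases of the class; for further cases it may hold less often.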